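At the reactant end of the path stands `[O:9]=[N+:8]([O-:2])[C:3]1(c2ccco2)CC[CH2:6]1`, a four-membered carbon ring in which the ring carbon C3 carries two substituents: a nitro group, bonded through N8, and a furan ring, joined at its carbon next to the ring oxygen. The neighbouring ring carbon C6 is a methylene carbon and carries H6. N8 is bonded to C3 and to the two oxygens O2 and O9, with a formal positive charge on N8 and a formal negative charge on O2. The reaction as drawn, with labels on the reacting atoms, is `c1coc([C:3]2([N+:8](=[O:9])[O-:2])CC[CH2:6]2)c1>>[O:9]=[N:8][OH:2].c1coc([C:3]2=[CH:6]CC2)c1`. The step drawn here, read from left to right, is a five-centre loss of nitrous acid from a nitroalkane.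

The right side holds two molecules, `[O:9]=[N:8][OH:2]` and `[CH:6]1=[C:3](c2ccco2)CC1`. Comparing the two sides, two bonds break, C3-N8 and H6-C6, and one forms, H6-O2. H6 thus passes from the carbon C6 to the oxygen O2, and N8 leaves C3 with both of its oxygens. C6-C3 rises to a double bond, so the four-membered ring stays closed and holds that double bond, with the furan ring on C3.

The setting, unless another is named: electronic energy, B3LYP-D3(BJ)/def2-SVP, the gas phase, with a barrier measured from the minimum at the reactant end of the path. The bond orders are of Wiberg's kind, in the IAO basis. What is open is how these changes are spread along the path, where the transition state stands and how high it lies. The path has a single stage. Do C3-N8, H6-C6 and H6-O2 change together or one after the other? Along the path C3-N8 changes before H6-O2, and along the path C3-N8 changes before H6-C6. Along the path H6-C6 and H6-O2 change together.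

The bonds to look at next are C3-N8, which breaks at C3, and H6-O2, which forms at O2. In the calculation, 75% of the way along the stretch of the path in which the bonds change, the electronic energy at B3LYP-D3(BJ)/def2-SVP in the gas phase lies 35.4 kcal/mol above the minimum at the reactant end of the path; H6-O2 measures 1.59 Å (bond order 0.15), H6-C6 measures 1.13 Å (0.74), C3-N8 measures 2.44 Å (0.23). Where does the transition state lie? The transition state lies at 84% of the stretch of the path in which the bonds change, and judged by how far the bond changes have come, the transition state is late. How do the three bonds compare there? C3-N8 is further along than H6-O2 at the transition state, and H6-C6 and H6-O2 are about equally far along at the transition state. How high is the climb? The calculation finds a barrier that comes to 39.1 kcal/mol above the minimum at the reactant end of the path, in electronic energy at B3LYP-D3(BJ)/def2-SVP in the gas phase. Beside it stands a barrier that comes to 44.7 kcal/mol above the minimum at the reactant end of the path, in electronic energy at ωB97M-V/def2-TZVP//B3LYP-D3(BJ)/def2-SVP in the gas phase.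

The atom to follow from here is H6, bonded to C6 at the reactant end and to O2 in the nitrous acid. How far has H6 passed from C6 to O2 behind the transition state? 97% of the way along the stretch of the path in which the bonds change, the electronic energy at B3LYP-D3(BJ)/def2-SVP in the gas phase lies 27.5 kcal/mol above the minimum at the reactant end of the path; H6-O2 measures 1.00 Å (bond order 0.73), H6-C6 measures 1.73 Å (0.10), C3-N8 measures 2.50 Å (0.03). The point at 97% of that stretch is not the path's end: its energy stands 12.1 kcal/mol above the minimum at the product end of the path. The step carries a 15.4 kcal/mol reaction energy between the minima at the two ends of the path, in electronic energy at B3LYP-D3(BJ)/def2-SVP in the gas phase.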